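Study note, one step to keep: `COCc1ccccc1[C:4]1=[CH:8][C:3](=[O:6])[C:5](=[O:7])[O:9]1>>COCc1ccccc1[C:4]([CH:8]=[C:3]=[O:6])=[O:9].[C-:5]#[O+:7]`.

The forecaster pictured C5 departing with O7 in one motion that would stretch both of its ring bonds at once. Now the drawing itself, read slowly. The ring has five atoms: C4, C8, C3, C5 and O9. C4 carries the aryl group with its methoxymethyl arm, and C4 and C8 share the ring double bond. C3 and C5 are neighbours, and each carries a carbonyl oxygen, O6 on C3 and O7 on C5. O9-C5 and C5-C3 break, so C5 leaves the ring with O7 attached. In the open chain, O9-C4 rises to a double bond, C8-C4 drops to a single bond, and C3-C8 rises to a double bond; in the departing fragment, C5-O7 rises to a triple bond. C3 and O6 end up as the ketene end of the chain, and C4 keeps the aryl group.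

As drawn, from left to right, this step is a loss of carbon monoxide from a furan-2,3-dione to an alpha-oxoketene.

The forecaster reasoned that no nucleophile or acid would trigger this, and that it would be a unimolecular thermal step. The forecaster thought the barrier would come mainly from stretching two bonds at once while the ring rehybridized. The forecaster argued that the aryl group on C4 would be remote from C5. It thought that this group would lower the barrier only slightly by extending conjugation. The forecaster judged that the barrier would be accessible.

The two breaking bonds were then expected to differ. The forecaster reasoned that O9-C5 would resist stretching because lone-pair donation into the carbonyl on C5 would give it partial double-bond character. The forecaster argued that C5-C3 would be weak and easily lengthened as a link between two electron-poor carbonyl carbons. C5-C3 should therefore be the bond stretched furthest at the saddle point, and O9-C5 should be stretched more modestly. The forecaster concluded that a saddle point with one bond advanced and the other partly broken would be central.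

Now the calculation, starting with how high the climb is. One convention for all the energies here: barriers are counted from the minimum at the reactant end of the path; unless something else is named they are given in enthalpy, in the gas phase, at PBE0-D3(BJ)/def2-TZVP//B3LYP-D3(BJ)/def2-SVP. For this step the climb comes out as a 29.6 kcal/mol barrier in enthalpy above the minimum at the reactant end of the path at PBE0-D3(BJ)/def2-TZVP//B3LYP-D3(BJ)/def2-SVP in the gas phase. The blind forecast of 32.0 kcal/mol for the barrier in enthalpy above the minimum at the reactant end of the path at PBE0-D3(BJ)/def2-TZVP//B3LYP-D3(BJ)/def2-SVP in the gas phase came out 2.4 kcal/mol too high. Over the whole step the calculation has a reaction energy in enthalpy between the minima at the two ends of the path at PBE0-D3(BJ)/def2-TZVP//B3LYP-D3(BJ)/def2-SVP in the gas phase that comes to 20.5 kcal/mol.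

Next, how far does each ring bond of C5 stretch on the way up? The optimised structures have O9-C5 at 1.39 Å at the reactant end of the path, then O9-C5 at 2.06 Å at the transition state. The forecast of 1.75 Å for O9-C5 came out 0.31 Å too short. The other ring bond of C5 shows C5-C3 at 1.56 Å at the reactant end of the path, then C5-C3 at 2.08 Å at the transition state. The forecast of 2.10 Å for C5-C3 came out 0.02 Å too long, which counts as a hit. But the guess that C5-C3 would be stretched furthest does not hold: O9-C5 lengthens more on the way up.

Lengths alone leave open how much bonding remains, so bond orders and charges come in here. The bond orders are of Wiberg's kind, in the IAO basis and the charges are IAO charges, at B3LYP-D3(BJ)/def2-SVP. For the ring oxygen the computed charges are -0.31 e on O9 at the reactant end of the path and -0.41 e on O9 at the transition state. The departing carbon has 0.47 e on C5 at the reactant end of the path and 0.27 e on C5 at the transition state. The carbon C3 has 0.30 e on C3 at the reactant end of the path and 0.43 e on C3 at the transition state.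

Around the ring, the saddle point has O9-C4 with a bond order of 1.57, C3-C8 with a bond order of 1.44 and C8-C4 with a bond order of 1.21. On the two carbonyl groups it has C5-O7 with a bond order of 2.39 and C3-O6 with a bond order of 1.95. The two breaking bonds themselves show O9-C5 with a bond order of 0.25 and C5-C3 with a bond order of 0.36.

What about the sequence along the path? The path runs in one stage, and along the path O9-C5 changes before C5-C3. The saddle point has a synchronicity of 0.88 at the transition state. At the transition state, C5-C3 is less advanced than O9-C5. Put on a scale of progress, O9-C5 stands at 75% of its change in bond order at the transition state, and C5-C3 stands at 59% of its change in bond order. The two breaking bonds have made 67% of their change in bond order on average. The blind forecast that the transition state would be central does not hold: the saddle point is late. For steps of this kind the more reliable ωB97M-V/def2-TZVP puts the reaction energy about 11 kcal/mol lower than PBE0-D3(BJ)/def2-TZVP does, which would make it about +10 kcal/mol in enthalpy for this step.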